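A: Start with the bonds. In `C[O:1][CH:6](O)[CH:7](O)[C:3]#N` the methoxy oxygen O1 sits on C6, and the cyano carbon C3 sits on the neighbouring C7. Two bonds are given up: C6-O1 breaks and C7-C3 breaks. One new bond, O1-C3, forms.

B: And C6-C7 itself?

A: C6-C7 rises to a double bond. The products are `O/[CH:7]=[CH:6]\O` and `C[O:1][C:3]#N`.

B: So the methoxy group and the cyano group leave from adjacent carbons and end up joined to each other. Which atoms take part at the saddle point?

A: O1, C6, C7 and C3. At the saddle point these reacting atoms form a ring of four atoms.

B: Then the open questions are plain. How high is the barrier of this step, and how much does the number move when the level changes? What is held fixed while the level is changed?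

A: The saddle point and the minima on both sides were optimised once, at B3LYP-D3(BJ)/def2-SVP. Every other level is a single point on those structures. Before any energy, the convention: the level is B3LYP-D3(BJ)/def2-SVP in the gas phase and the energies are given in electronic energy, unless something else is named; a barrier is counted from the minimum at the reactant end of the path.

B: Good. Take the geometry's own level to begin with.

A: For this step the calculation gives a barrier of 53.0 kcal/mol in electronic energy above the minimum at the reactant end of the path at B3LYP-D3(BJ)/def2-SVP in the gas phase.

B: Next the same name without the dispersion term, same basis set.

A: There the calculation gives a barrier of 53.4 kcal/mol in electronic energy above the minimum at the reactant end of the path at B3LYP/def2-SVP//B3LYP-D3(BJ)/def2-SVP in the gas phase.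

B: And the remaining level?

A: It yields a barrier of 63.0 kcal/mol in electronic energy above the minimum at the reactant end of the path at M06-2X/def2-TZVP//B3LYP-D3(BJ)/def2-SVP in the gas phase.

B: What about the energy between the two ends of the path?

A: In the same order, the calculation gives a reaction energy of 16.3 kcal/mol in electronic energy between the minima at the two ends of the path at B3LYP-D3(BJ)/def2-SVP in the gas phase. Then comes a reaction energy of 15.1 kcal/mol in electronic energy between the minima at the two ends of the path at B3LYP/def2-SVP//B3LYP-D3(BJ)/def2-SVP in the gas phase. The remaining value is a reaction energy of 20.5 kcal/mol in electronic energy between the minima at the two ends of the path at M06-2X/def2-TZVP//B3LYP-D3(BJ)/def2-SVP in the gas phase.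

B: Now the shifts of the barrier against the geometry's own level, same order.

A: As the calculation has it, set against B3LYP-D3(BJ)/def2-SVP, B3LYP/def2-SVP//B3LYP-D3(BJ)/def2-SVP moves the barrier, counted from the minimum at the reactant end of the path, by 0.4 kcal/mol, which counts as about the same, both in electronic energy in the gas phase.

B: And the other one?

A: In the calculation, set against B3LYP-D3(BJ)/def2-SVP, M06-2X/def2-TZVP//B3LYP-D3(BJ)/def2-SVP raises the barrier, counted from the minimum at the reactant end of the path, by 9.9 kcal/mol, both in electronic energy in the gas phase.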